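`[CH:8]#[N+:5][CH2-:7].C1C[CH:6]=[CH:4]O1>>C1C[C@@H:6]2[CH2:7][N:5]=[CH:8][C@@H:4]2O1`

`C[C:8]#[N+:5][CH2-:7].C1C[CH:6]=[CH:4]O1>>C[C:8]1=[N:5][CH2:7][C@@H:6]2CCO[C@H:4]12`

The two reactions drawn here belong to one class: read from left to right, each is a 1,3-dipolar cycloaddition of a nitrile ylide to an alkene.

Same in both the hydrogen member and the methyl member: the alkene partner, a five-membered ring of four carbons and one oxygen, with the C4-C6 double bond in the ring and the oxygen bonded to C4. The other partner is a nitrile ylide, a chain C8, N5, C7 with a methylene end at C7 and formal charges of plus on N5 and minus on C7. Two bonds form in both: C8-C4 and C7-C6. C4-C6 drops to a single bond. No bond breaks as drawn. The one change is the group on C8: a hydrogen in the hydrogen member, a methyl group in the methyl member. C8 gains a bond, and the group sits directly on that reacting atom. Both products are bicycles: a new five-membered ring of C8, N5, C7, C6 and C4, with a carbon-nitrogen double bond between N5 and C8, fused to the oxygen ring along C4-C6.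

Either member's barrier starts from the separated molecules; both media use one set of geometries, optimised in the gas phase; the numbers compared are electronic energies at B3LYP-D3(BJ)/def2-SVP; a gap is called only where it is larger than 1.0 kcal/mol.

The barriers in the gas phase are 6.8 kcal/mol for the hydrogen member and 5.5 kcal/mol for the methyl member; the gap is 1.3 kcal/mol, and the lower barrier is the methyl member's.

For the hydrogen member the barrier in a conductor-like polarizable continuum model of acetonitrile is 8.8 kcal/mol, for the methyl member it is 7.4 kcal/mol, a gap of 1.4 kcal/mol with the methyl member as the lower.

Between the gas phase and the conductor-like model of acetonitrile the two barriers move by +2.0 kcal/mol (the hydrogen member) and +1.9 kcal/mol (the methyl member); the gap, the methyl member's barrier less the hydrogen member's, goes from -1.3 kcal/mol to -1.4 kcal/mol: a move of 0.1 kcal/mol.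

Across 128 counted pairs of 130 reactions in this class, the sizes of the moves have these medians: 2.0 kcal/mol for a barrier, 0.5 kcal/mol for a gap; for eight of ten gaps the move is 1.0 kcal/mol or less; the order that is called in the gas phase, in 94 pairs, stands in the conductor-like model of acetonitrile in 87, is turned round in none and is too close to call in 7; the class's count takes in this pair too.

With a further pair of the class in view, the gap in the gas phase carries over to the conductor-like model of acetonitrile as it is, within 1.0 kcal/mol in eight cases of ten; a single barrier is another matter: its median move, 2.0 kcal/mol, is at least twice the gap's, 0.5 kcal/mol; what is counted is what the change of medium does to a pair's gap, not the error of the continuum model.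

Here the gap moves by 0.1 kcal/mol, which is within the allowance of 1.0 kcal/mol; and the order stands: the lower barrier is the methyl member's in the gas phase and in the conductor-like model of acetonitrile.

How often such an estimate holds was counted on some computed cases of the class; for further cases it may hold less often.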